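Start with the two carbamates as drawn, `C[N:8]([C:7](=[O:2])OCC#N)[Si:5](C)(C)C` and `CCO[C:7](=[O:2])[N:8](C)[Si:5](C)(C)C`. In both, N8 carries a methyl group and a trimethylsilyl group, and it is joined to the carbonyl carbon C7. C7 also holds the carbonyl oxygen O2 and an ester oxygen. The step moves the silicon from nitrogen to oxygen: Si5-O2 forms and Si5-N8 breaks, while N8-C7 rises to a double bond and C7-O2 drops to a single bond. The products are `C/N=C(\OCC#N)O[Si](C)(C)C` and `CCO/C(=N\C)O[Si](C)(C)C`.

The one change is the group on the ester oxygen: cyanomethyl in one member, ethyl in the other. That group sits on no atom that gains or loses a bond. Its oxygen is joined to C7, and the group itself stands beyond that oxygen.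

The forecaster reasoned that the cyano group would pull electron density out of the ester oxygen. It reasoned that this oxygen would then give up less density to the carbonyl and leave O2 a weaker partner for silicon. The forecaster thought that the ethyl group would leave O2 richer in electrons. It also expected the cyanomethyl product to be less comfortable on its poorer core. The forecaster concluded that the ethyl member would have the lower barrier. It reasoned that the pull would weaken on its way to the reacting atoms, and that this would hold down the gap between the two barriers.

What follows is electronic energy at ωB97M-V/def2-TZVP on geometries from B3LYP-D3(BJ)/def2-SVP in the gas phase wherever nothing else is named, with each barrier counted from the reactant at its lowest located minimum. The blind forecast that the ethyl member would have the lower barrier holds: the barrier in electronic energy above the reactant at its lowest located minimum at ωB97M-V/def2-TZVP//B3LYP-D3(BJ)/def2-SVP in the gas phase for the cyanomethyl member, 23.4 kcal/mol, is higher than that for the ethyl member, 21.3 kcal/mol. On the size of the gap, the blind forecast of 1.2 kcal/mol for the gap by which the ethyl member would lie below the other, both barriers taken in electronic energy above the reactant at its lowest located minimum at ωB97M-V/def2-TZVP//B3LYP-D3(BJ)/def2-SVP in the gas phase, came out 0.9 kcal/mol too small, which counts as a hit. The barrier in electronic energy above the reactant at its lowest located minimum at ωB97M-V/def2-TZVP//B3LYP-D3(BJ)/def2-SVP in the gas phase of the ethyl member lies 2.1 kcal/mol below that of the cyanomethyl member.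

Now to the transition state of each member. The bond to ask about at O2 is Si5-O2, then Si5-N8 at the other end of the silicon. How long is each one, and how much of its change in bond order has it made? By bond order is meant the Wiberg bond order in the IAO basis, at B3LYP-D3(BJ)/def2-SVP. Around the silicon, the two members are about the same in the Si5-O2 distance, the Si5-N8 distance, the share of its change in bond order that Si5-O2 has made and the share of its change in bond order that Si5-N8 has made, all at the transition state. For the place of the saddle point along the path, the transition state is central in both members.

The end of the step comes next. Going from each reactant to its product, the reaction energy in electronic energy between the separate, relaxed molecules of the two sides at ωB97M-V/def2-TZVP//B3LYP-D3(BJ)/def2-SVP in the gas phase for the cyanomethyl member, 9.2 kcal/mol, and that for the ethyl member, 9.8 kcal/mol, are about the same. For comparison, the barrier in electronic energy above the reactant at its lowest located minimum at B3LYP-D3(BJ)/def2-SVP in the gas phase for the cyanomethyl member, 26.2 kcal/mol, is higher than that for the ethyl member, 23.9 kcal/mol.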